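`CC(=O)[CH:4]=[N+:1]=[N-:7].C[N:5]=[CH2:9]`

An acetyl group and one hydrogen sit on C4 of the diazo compound `CC(=O)[CH:4]=[N+:1]=[N-:7]`, whose chain runs on through N1, with its formal plus charge, to N7, with its formal minus charge. A methyl group sits on N5 of the imine `C[N:5]=[CH2:9]`, and C9 is its methylene end with two hydrogens. The product is `CC(=O)[C@H:4]1[N:1]=[N:7][N:5](C)[CH2:9]1`. The step drawn here, read from left to right, is a 1,3-dipolar cycloaddition of a diazo compound to an imine. The product is one neutral molecule, a five-membered ring of two carbons and three nitrogens in an unbroken row. Two bonds are new: C4-C9 forms between the diazo carbon and the methylene end, and N7-N5 forms between the end nitrogen of the diazo unit and the imine nitrogen. No bond breaks as drawn. C4-N1 drops to a single bond, and C9-N5 drops to a single bond. The formal charges on N1 and N7 are gone. C4 is a stereocentre in the product as drawn. By reaction energy is meant the difference between the separate, relaxed molecules of the two sides; only the level of the energy changes: the geometries are those of B3LYP-D3(BJ)/def2-SVP; electronic energies in the gas phase are used throughout. The reaction energy of this step is -20.7 kcal/mol at M06-2X/def2-TZVP, -23.9 kcal/mol at ωB97M-V/def2-TZVP: the reaction energy shifts by -3.2 kcal/mol. Over 68 counted steps of this class, the median shift is -3.7 kcal/mol and eight of ten fall between -4.2 kcal/mol and -2.9 kcal/mol; among those counted, this step lies inside that span. For a further step of this class, its reaction energy at M06-2X/def2-TZVP less 3.7 kcal/mol stands for the one at ωB97M-V/def2-TZVP, with a margin of 0.8 kcal/mol (how far the span above reaches from its median); such a margin covers the move from one level to the other and says nothing of the error left at the second. This step by the rule: -20.7 kcal/mol less 3.7 kcal/mol comes to -24.4 kcal/mol, against -23.9 kcal/mol at ωB97M-V/def2-TZVP; 0.5 kcal/mol apart, inside the margin.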